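Exam question: follow the step below from its reactant end to its product end, and state where the transition state lies and how high the barrier stands.

Answer: at the reactant end of the path stand the two molecules on the left of `[CH2:5]=[NH+:6][CH2-:1].N#CC[CH:3]=[CH2:9]>>N#CC[C@@H:3]1[CH2:1][NH:6][CH2:5][CH2:9]1`.

The step drawn here, read from left to right, is a 1,3-dipolar cycloaddition of an azomethine ylide to an alkene.

In the ylide, three atoms form a chain: the methylene carbon C5 is doubly bonded to N6, N6 carries a hydrogen and the positive formal charge, and N6 is singly bonded to C1, a carbon with the negative formal charge. In the alkene, the terminal carbon C9 is doubly bonded to C3, and C3 bears the cyanomethyl group, whose cyano end takes no part in the bonds that change. Two bonds form: C5-C9 is one new bond and C1-C3 is the other. C5-N6 drops to a single bond. C9-C3 drops to a single bond. C5, N6, C1, C3 and C9 then make up a ring of five atoms, closed by the two new bonds. In the product drawn, N6 bears a hydrogen and no formal charge, and C3 is the one ring atom with a substituent other than hydrogen, the cyanomethyl group.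

What remains open is the course of the energy along this path, and the place of the transition state on it. Unless something else is named, an energy here is an electronic energy at B3LYP-D3(BJ)/def2-SVP in the gas phase and a barrier is counted from the complex of the two partners. The path computed for this step runs through the exo saddle point, though the endo one is lower in energy. The bond orders are of Wiberg's kind, in the IAO basis.

The pairs of atoms to look at are C5 with C9 and C1 with C3. 2% of the way along the stretch of the path in which the bonds change, the electronic energy at B3LYP-D3(BJ)/def2-SVP in the gas phase lies 0.4 kcal/mol above the complex of the two partners; C5-C9 measures 2.72 Å (bond order 0.12), C1-C3 measures 2.80 Å (0.11).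

Where in the stretch in which C5-C9 and C1-C3 change does the transition state lie? The transition state lies at 25% of the stretch of the path in which the bonds change.

How high is the barrier to making C5-C9 and C1-C3? The calculation gives a 1.3 kcal/mol barrier in electronic energy above the complex of the two partners at B3LYP-D3(BJ)/def2-SVP in the gas phase. Beside it stands a 2.2 kcal/mol barrier in electronic energy above the complex of the two partners at ωB97M-V/def2-TZVP//B3LYP-D3(BJ)/def2-SVP in the gas phase.

How far have C5-C9 and C1-C3 come in bond order at the transition state? At the transition state the two forming bonds stand, on average, at 19% of their change in bond order; under 40% counts as early and over 60% as late, so it is early; the per cent of the stretch measures something else, the place on the way. The path has a single stage.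

Look again at C5-C9 and C1-C3. 98% of the way along the stretch of the path in which the bonds change, the electronic energy at B3LYP-D3(BJ)/def2-SVP in the gas phase lies 51.6 kcal/mol below the complex of the two partners; C5-C9 measures 1.65 Å (bond order 0.95), C1-C3 measures 1.77 Å (0.90).

The point at 98% of that stretch is not the path's end: its energy stands 9.8 kcal/mol above the minimum at the product end of the path. The step has a reaction energy of -61.4 kcal/mol in electronic energy between the minima at the two ends of the path at B3LYP-D3(BJ)/def2-SVP in the gas phase. For steps much like this one the more reliable ωB97M-V/def2-TZVP puts the reaction energy about 8 kcal/mol lower than B3LYP-D3(BJ)/def2-SVP does, which would make it about -69 kcal/mol for this step.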